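`COC(=O)[N-:2][N+:7](C)=[CH2:1].C[CH:8]=[CH2:4]`

Both reactions start from the same dipole, `[CH2:1]=[N+:7](C)[N-:2]C(=O)OC`. Its N2 carries the ester group, N7 carries a methyl group and C1 is a methylene end. The partner is a terminal alkene with C4 as its methylene end, and the one group that differs stands on C8: methyl in `[CH2:4]=[CH:8]C`, formyl in `[CH2:4]=[CH:8]C=O`. C1-C8 forms and N2-C4 forms in the same step, while C1-N7 drops to a single bond and C8-C4 drops to a single bond. The product `COC(=O)N1C[C@H](C)CN1C` holds a five-membered ring. The varied group sits directly on an atom that gains a new bond.

From the structures one would expect a filled orbital centred on N2 to interact with the empty orbital of the alkene. The forecaster reasoned that a formyl group on C8 would lower that empty orbital and polarize the double bond toward an electron-poor C4. A methyl group was thought to leave the alkene essentially unpolarized. The forecaster concluded that the formyl member should have the lower barrier and that a definite gap should separate the two.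

The level is ωB97M-V/def2-TZVP//B3LYP-D3(BJ)/def2-SVP in the gas phase and the energies are given in electronic energy, unless something else is named; a barrier is counted from the separated molecules. On the direction of the effect, the blind forecast that the formyl member would have the lower barrier holds: the barrier in electronic energy above the separated molecules at ωB97M-V/def2-TZVP//B3LYP-D3(BJ)/def2-SVP in the gas phase for the formyl member, 0.7 kcal/mol, is lower than that for the methyl member, 7.8 kcal/mol. In the calculation, with formyl in place of methyl on C8, the barrier in electronic energy above the separated molecules at ωB97M-V/def2-TZVP//B3LYP-D3(BJ)/def2-SVP in the gas phase of the formyl member lies 7.1 kcal/mol below that of the methyl member. As for its size, the blind forecast of 6.0 kcal/mol for the gap by which the formyl member would lie below the other, both barriers taken in electronic energy above the separated molecules at ωB97M-V/def2-TZVP//B3LYP-D3(BJ)/def2-SVP in the gas phase, came out 1.1 kcal/mol too small, which counts as a hit.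

Next come the two transition states: the methyl member's is exo, and the formyl member's is exo and s-trans. The bond orders are of Wiberg's kind, in the IAO basis and the charges are IAO charges, at B3LYP-D3(BJ)/def2-SVP. For the forming bonds C1-C8 and N2-C4, the mean share of their change in bond order that the two forming bonds have made at the transition state of the methyl member, 31%, and that at the transition state of the formyl member, 30%, are about the same. In the calculation, the transition state is early in both members. As to how evenly the bonds change, the synchronicity at the transition state of the methyl member, 0.93, is larger than that at the transition state of the formyl member, 0.82. The step ends at the ring products, and there the reaction energy in electronic energy between the separate, relaxed molecules of the two sides at ωB97M-V/def2-TZVP//B3LYP-D3(BJ)/def2-SVP in the gas phase for the formyl member, -49.5 kcal/mol, is higher than that for the methyl member, -51.6 kcal/mol.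

The charges on the reacting atoms can be set side by side as well. On N2, the atom bearing the ester group, the charge on N2 at the transition state of the formyl member, -0.28 e, is more positive than that at the transition state of the methyl member, -0.31 e. At C8, the atom bearing the varied group, the charge on C8 at the transition state of the formyl member, -0.25 e, is more negative than that at the transition state of the methyl member, -0.17 e. At the other alkene carbon, the charge on C4 at the transition state of the formyl member, -0.19 e, is more positive than that at the transition state of the methyl member, -0.23 e.

Does the barrier go along with the charge on C4 at the transition state?

In this pair the lower barrier in electronic energy above the separated molecules at ωB97M-V/def2-TZVP//B3LYP-D3(BJ)/def2-SVP in the gas phase goes with the less negative charge on C4 at the transition state.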